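How high is the barrier for this step, `CO[C:6](=[CH2:5])[O:4][CH2:7]/[CH:1]=[CH:3]/c1ccccc1Cl>>CO[C:6]([CH2:5][C@H:3](c1ccccc1Cl)[CH:1]=[CH2:7])=[O:4]`, and what does its transition state look like?

On seeing these structures the forecaster thought that the methoxy group on C6 would make it easier for O4-C7 to break. Let us walk through the drawing with that thought in mind. C6 carries the methoxy group, stands double-bonded to C5 and is joined to O4. O4 is bonded to C7, C7 to C1, and C1 stands double-bonded to C3, which carries the chlorophenyl ring. The step drawn here, read from left to right, is a Claisen-type [3,3]-sigmatropic rearrangement of an allyl vinyl or allyl aryl ether, sulfide or amine. On going to the product, C5-C3 forms and O4-C7 breaks. C6-O4 rises to a double bond and C7-C1 rises to a double bond, while C5-C6 drops to a single bond and C1-C3 drops to a single bond. The atoms C5, C6, O4, C7, C1 and C3 make up a ring of six atoms in the transition state. Here that ring is a boat: its atoms lie roughly as in the boat form of cyclohexane, not as in its chair form.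

Now back to the forecast. The forecaster reasoned that the methoxy group would push the transition state toward a looser shape. In that shape O4-C7 should have stretched beyond what a plain allyl vinyl ether would show, while C5-C3 should still be fairly long. The forecaster expected the chlorophenyl ring to lose part of its conjugation with C1-C3 as C3 turned tetrahedral, which would add a little to the cost. It thought that the ring would also stabilize any partial radical or cationic character at that end of the allyl unit. The forecaster pictured the two fragments of the boat eclipsed, with the aryl group on C3 pressed toward the other end. It expected the boat to carry an energy penalty over the chair and guessed its barrier on that footing. The forecaster guessed a length for each of C5-C3 and O4-C7 with the bond orders roughly balanced, and it concluded that the transition state would be central.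

Now to the calculation, beginning with the height of the climb. Here is the convention for what comes next: unless something else is named, barriers are counted from the reactant at its lowest located minimum and given in electronic energy, in the gas phase, at ωB97M-V/def2-TZVP//B3LYP-D3(BJ)/def2-SVP. On that footing the calculation gives a 24.5 kcal/mol barrier above the reactant at its lowest located minimum, in electronic energy at ωB97M-V/def2-TZVP//B3LYP-D3(BJ)/def2-SVP in the gas phase. The blind forecast of 30.0 kcal/mol for the barrier in electronic energy above the reactant at its lowest located minimum at ωB97M-V/def2-TZVP//B3LYP-D3(BJ)/def2-SVP in the gas phase came out 5.5 kcal/mol too high. The step as a whole comes with a reaction energy that comes to -34.4 kcal/mol between the reactant and the product, each at its lowest located minimum, in electronic energy at ωB97M-V/def2-TZVP//B3LYP-D3(BJ)/def2-SVP in the gas phase.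

Let us look at the saddle point itself, which has a single imaginary frequency of 370i cm-1. The new bond stands with C5-C3 at 2.58 Å at the transition state. The forecast of 2.35 Å for C5-C3 came out 0.23 Å too short. For the breaking bond the path offers O4-C7 at 1.44 Å at the reactant end of the path and O4-C7 at 1.91 Å at the transition state. The forecast of 1.95 Å for O4-C7 came out 0.04 Å too long, which counts as a hit.

Next comes the look of the transition state, and for that question by bond order is meant the Wiberg bond order in the IAO basis, by charge the IAO charge, at B3LYP-D3(BJ)/def2-SVP. The new bond carries a bond order of 0.20 for C5-C3 at the transition state, and the breaking bond keeps a bond order of 0.44 for O4-C7. These two bond orders are less evenly balanced than the forecaster guessed. Around the ring stand a bond order of 1.33 for C6-O4 and a bond order of 1.36 for C7-C1. Beside them stand a bond order of 1.50 for C5-C6 and a bond order of 1.52 for C1-C3. Put on a common scale, C5-C3 stands at 21% of its change in bond order, and O4-C7 stands at 52% of its change in bond order. O4-C7 is further along than C5-C3 at the transition state.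

And what about the motion at the saddle point? Of the stretching of the two forming and breaking bonds in the imaginary mode, O4-C7 makes up 70%. Then there is the sequence of events: along the path O4-C7 changes before C5-C3. Along the path the bonds change in one stage.

What remains is the overall position of the saddle point. The two forming and breaking bonds have made 37% of their change in bond order on average at the transition state. The blind forecast that the transition state would be central does not hold: the transition state is early.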